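Exam question: which bonds change in the reaction `C=[C-:6][N+:9](=[NH2+])[CH-:2]N.C[CH2:4]C>>C=[CH:6][N:9](N)[CH:2](N)[CH:4](C)C`, and in what sequence along its path?

Answer: two bonds have to be made, C6-H4 and C2-C4, and one has to be broken, C4-H4. H4 and C4 both come from the propane partner `C[CH2:4]C`, where C4 is the central carbon and carries two methyl groups. These two methyl groups stay on C4 on both sides of the arrow, and in the product C4 is the carbon of an isopropyl group bound to C2.

The other reactant, `C=[C-:6][N+:9](=[NH2+])[CH-:2]N`, has N9 at its centre. Three groups are bound to N9: C6 with its methylene end, C2 with its amino group, and a terminal nitrogen joined by a double bond. As drawn, C6 and C2 each bear a formal negative charge, while N9 and the terminal nitrogen each bear a formal positive charge. In the product `C=[CH:6][N:9](N)[CH:2](N)[CH:4](C)C` all four charges are gone, and the terminal nitrogen is drawn as an amino group on a single bond to N9. The two carbons drawn with a negative charge are therefore the two that take up a new partner: C6 takes H4, and C2 takes C4. The amino group on C2 and the methylene end on C6 stand on both sides of the arrow.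

Three matters are open. Where on the path does the transition state lie? How high is the barrier of this step? Do the two carbon-hydrogen bonds and the new carbon-carbon bond change together or one after the other?

For the energies, barriers are counted from the complex of the two partners; unless something else is named they are given in electronic energy, in the gas phase, at B3LYP-D3(BJ)/def2-SVP. For the bonds, bond orders are Wiberg bond orders in the IAO basis.

Start with H4 and its two carbons, C4 and C6, and with the pair C2 and C4. At 1% of the stretch of the path in which the bonds change the electronic energy at B3LYP-D3(BJ)/def2-SVP in the gas phase is 9.3 kcal/mol above the complex of the two partners, with C6-H4 at 1.91 Å (bond order 0.08), C2-C4 at 2.99 Å (0.02), C4-H4 at 1.11 Å (0.86).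

Now the question of place. Where does the transition state lie? The transition state lies at 29% of the stretch of the path in which the bonds change, and judged by how far the bond changes have come, the transition state is central.

How high does the path go? The computed climb comes out as a barrier of 26.3 kcal/mol in electronic energy above the complex of the two partners at B3LYP-D3(BJ)/def2-SVP in the gas phase. Beside it stands a barrier of 32.7 kcal/mol in electronic energy above the complex of the two partners at ωB97M-V/def2-TZVP//B3LYP-D3(BJ)/def2-SVP in the gas phase.

Now the sequence. Do the three bonds move as one, or does one of them wait for the others? The path runs in one stage. Along the path C4-H4 and C6-H4 change together, and along the path C2-C4 lags behind C4-H4. In figures, C4-H4 is half changed at 27% of the stretch of the path in which the bonds change, and C2-C4 is half changed at 52% of that stretch.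

How far has each bond come at the transition state? At the transition state, C4-H4 and C6-H4 are about equally far along, and C6-H4 is further along than C2-C4 at the transition state.

Look again at H4 with C4 and C6, and at the pair C2 and C4. At 29% of the stretch of the path in which the bonds change the electronic energy at B3LYP-D3(BJ)/def2-SVP in the gas phase is 26.3 kcal/mol above the complex of the two partners, with C6-H4 at 1.31 Å (bond order 0.55), C2-C4 at 2.76 Å (0.19), C4-H4 at 1.50 Å (0.39). The point at 29% of that stretch is not the path's end: its energy stands 76.0 kcal/mol above the minimum at the product end of the path. The calculation gives a reaction energy in electronic energy between the minima at the two ends of the path at B3LYP-D3(BJ)/def2-SVP in the gas phase that comes to -49.7 kcal/mol.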